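`CC(=O)O[C@H:3]1[CH2:7][CH:5]=[N:4]1`

Let us put the molecule on the board and read it slowly. The reactant holds a four-membered ring with one nitrogen and three carbons. C3 carries the acetoxy group, bound through its single-bonded oxygen, along with one hydrogen, and it is bonded to N4 and to C7. C7 is a methylene group, with C5 on its other side. C5 bears one hydrogen and is joined to N4 by the double bond of the ring. The acetoxy group therefore sits directly on a reacting atom, and C7, C5 and N4 carry no other group.

The reaction as drawn is `CC(=O)O[C@H:3]1[CH2:7][CH:5]=[N:4]1>>CC(=O)O/[CH:3]=[N:4]/[CH:5]=[CH2:7]`.

As drawn, from left to right, this step is a four-electron ring opening of a 1-azetine.

Now we compare the two sides of the arrow. C7-C3 breaks, and the ring is lost with it. C7-C5 rises to a double bond, which leaves C7 as a methylene end. N4-C3 rises to a double bond, and C5-N4 drops to a single bond. The open chain runs from C3 through N4 and C5 to C7, and the acetoxy group stays on C3.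

What stands open? How high is the saddle point on the way from ring to chain? Where on the path does it lie? In how many stages do the bonds change? And how do the two ends of the path stand against each other?

We need our conventions on the board for these questions. What follows is electronic energy at B3LYP-D3(BJ)/def2-SVP in the gas phase wherever nothing else is named, with each barrier counted from the minimum at the reactant end of the path. For the bonds, by bond order is meant the Wiberg bond order in the IAO basis.

At the saddle point, the thing to look at is C7-C3, the ring bond between the methylene carbon and the carbon that bears the acetoxy group. At 43% of the stretch of the path in which the bonds change the electronic energy at B3LYP-D3(BJ)/def2-SVP in the gas phase is 26.2 kcal/mol above the minimum at the reactant end of the path, with C7-C3 at 2.07 Å (bond order 0.55). And where does this saddle point lie? The transition state comes at 43% of the stretch of the path in which the bonds change, and judged by how far the bond changes have come, the transition state is central.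

Now the height of the climb. It comes out as a 26.2 kcal/mol barrier in electronic energy above the minimum at the reactant end of the path at B3LYP-D3(BJ)/def2-SVP in the gas phase. Right beside it stands a 29.0 kcal/mol barrier in electronic energy above the minimum at the reactant end of the path at ωB97M-V/def2-TZVP//B3LYP-D3(BJ)/def2-SVP in the gas phase.

And the breaking bond, taken on its own? C7-C3 is half changed at 45% of the stretch of the path in which the bonds change. As for the stages, along the path the bonds change in one stage.

On the product side of the saddle point, the bond to watch is still C7-C3, now between two atoms that the chain no longer joins directly. At 95% of the stretch of the path in which the bonds change the electronic energy at B3LYP-D3(BJ)/def2-SVP in the gas phase is 5.7 kcal/mol above the minimum at the reactant end of the path, with C7-C3 at 2.48 Å (bond order 0.11). The point at 95% of that stretch is not the path's end: its energy stands 17.9 kcal/mol above the minimum at the product end of the path. The step carries a -12.2 kcal/mol reaction energy in electronic energy between the minima at the two ends of the path at B3LYP-D3(BJ)/def2-SVP in the gas phase.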